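`Br[C:2]([CH:10]=[C:9]=[O:5])=[O:3].[CH2:7]=[O:4]>>Br[C:2]1=[CH:10][C:9](=[O:5])[O:4][CH2:7][O:3]1`

`FC(F)(F)c1cccc([C:2]([CH:10]=[C:9]=[O:5])=[O:3])c1.[CH2:7]=[O:4]>>FC(F)(F)c1cccc([C:2]2=[CH:10][C:9](=[O:5])[O:4][CH2:7][O:3]2)c1`

The pair shown is made of two reactions of a single class: from left to right as drawn, a [4+2] cycloaddition of an alpha-oxoketene with a carbonyl compound to a 1,3-dioxin-4-one each time.

The single change between the two reactions is the group on C2: the bromo member has a bromine atom there, and the 3-(trifluoromethyl)phenyl member has a benzene ring carrying a trifluoromethyl group, meta to the ring carbon joined to C2. On the left-hand side of each member stand two molecules. One is the alpha-oxoketene: C2 is double-bonded to O3 and single-bonded to C10, and C10, C9 and O5 form a chain joined by two double bonds. The other is formaldehyde, with C7 double-bonded to O4. On the right-hand side of each member stands one molecule, a six-membered ring holding two oxygen atoms. Its ring atoms run C2, C10, C9, O4, C7, O3 and back to C2, with O5 on C9 outside the ring. The right-hand side has two bonds that the left-hand side lacks: O3-C7 forms, and C9-O4 forms. No pair of atoms bonded on the left is parted on the right. O3-C2 drops to a single bond, C10-C9 drops to a single bond, and C7-O4 drops to a single bond, while C2-C10 rises to a double bond. The changed group sits directly on C2 on both sides, an atom whose bonds change. In the 3-(trifluoromethyl)phenyl member, the trifluoromethyl group lies further off, on the benzene ring, away from the atoms whose bonds change.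

Both reaction energies are defined alike: the difference between the separate, relaxed molecules of the two sides, with the left-hand side subtracted; the reaction energies compared come from the single level B3LYP-D3(BJ)/def2-SVP, for the gas phase; which member has the lower, that is the more negative, reaction energy is said only for differences above 1.0 kcal/mol; neither kind of energy has structures of its own: structures and harmonic frequencies are those of B3LYP-D3(BJ)/def2-SVP; the conditions behind a free energy are an ideal gas at 1 atm for each molecule, and 298.15 K; a product that is one molecule has less free motion than the two reactants had, and only the free energy counts that loss of entropy.

The reaction energies in electronic energy are -23.9 kcal/mol (the bromo member) and -37.9 kcal/mol (the 3-(trifluoromethyl)phenyl member); the difference comes to 14.0 kcal/mol, and the lower value belongs to the 3-(trifluoromethyl)phenyl member.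

In free energy the reaction energy of the bromo member is -5.1 kcal/mol and that of the 3-(trifluoromethyl)phenyl member -18.9 kcal/mol: a difference of 13.8 kcal/mol, and the 3-(trifluoromethyl)phenyl member lies lower.

The difference, the 3-(trifluoromethyl)phenyl member's reaction energy less the bromo member's, is what a formal exchange would cost or give: the 3-(trifluoromethyl)phenyl member's reaction forwards together with the bromo member's backwards.

On going from electronic energy to free energy the reaction energy of the bromo member shifts by +18.8 kcal/mol, the one of the 3-(trifluoromethyl)phenyl member by +19.0 kcal/mol; that takes the difference from -14.0 kcal/mol to -13.8 kcal/mol: a change of 0.2 kcal/mol.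

The count for this class covers 824 pairs built from 468 reactions: a reaction energy shifts by 19.7 kcal/mol in the median, a difference by 0.4 kcal/mol (sizes only); eight in ten differences change by 0.8 kcal/mol at most; a lower member is named in electronic energy in 551 pairs; in free energy that member stays lower in 498, gives way in 3, and the call is too close in 50; this pair is part of that count.

If a further pair from the class is to be judged, the difference in free energy can be put equal to the one in electronic energy, a rule that is off by 0.8 kcal/mol or less eight times out of ten; the lower member stays the lower in 498 of 551 pairs that can be ranked; the 0.4 kcal/mol of a difference compares with 19.7 kcal/mol for a reaction energy on its own: at least double; what is measured is the change of the kind of energy, not the error of the harmonic treatment.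

For this pair the rule is off by 0.2 kcal/mol, a miss within the 0.8 kcal/mol that covers eight pairs in ten; the ranking is the same both times: the 3-(trifluoromethyl)phenyl member lies lower in electronic energy and in free energy.

How often such an estimate holds was counted on some computed cases of the class; for further cases it may hold less often.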